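Which bonds have to be made, and which broken, in `C[CH:6]=[N+:5]=[N-:1].C[C:9]#[C:8]c1ccccn1>>C[C@@H:6]1[N:5]=[N:1][C:9](C)=[C:8]1c1ccccn1`? The step drawn here, read from left to right, is a 1,3-dipolar cycloaddition of a diazo compound to an alkyne. You have two molecules on the left. The diazo compound has C6 joined to a chain of two nitrogens, N5 and N1, with a positive formal charge on N5 and a negative one on N1. The alkyne has its triple bond between C8 and C9. Where do the new bonds go? C6 of the diazo compound joins C8 of the alkyne in a new bond, C6-C8, and the end nitrogen N1 joins C9 in a new bond, N1-C9. What is lost? No pair of bonded atoms comes fully apart: C6-N5 drops to a single bond, and C8-C9 drops to a double bond. What sits at the reacting atoms? C6 carries a methyl group and one hydrogen, C9 carries a methyl group, and C8 carries the pyridyl group, bound through the ring carbon beside the pyridine nitrogen. N5 and N1 carry no substituent. On the right you have one molecule, with a five-membered ring made of C6, N5, N1, C9 and C8. Its formal charges are gone. C6 is a stereocentre in this product, drawn as one of its two mirror forms. In this class two molecules become one; the two reaction energies told here are taken between the separate, relaxed molecules of the two sides, as the product side's energy less the reactant side's; a single level serves throughout, B3LYP-D3(BJ)/def2-SVP in the gas phase, for geometries and harmonic frequencies too; each species counts as an ideal gas at 1 atm, 298.15 K. This step has an electronic reaction energy of -58.7 kcal/mol; in free energy it stands at -38.3 kcal/mol: a correction of +20.4 kcal/mol. +17.1 kcal/mol is the entropy term by itself: two freely moving molecules have become one, which trades translation and rotation for vibration; beside the entropy term stands +3.3 kcal/mol of zero-point energy and thermal enthalpy. Across all classes, over 22,021 computed steps in which two molecules become one (none larger than 28 non-hydrogen atoms), around a median of +18.1 kcal/mol, four in five of the corrections lie from +16.1 kcal/mol to +19.7 kcal/mol; where no class is known, add 18.1 kcal/mol to the electronic reaction energy and keep a margin of 2.0 kcal/mol. The margin is too narrow for some kinds of joining, though, whose correction is only about 15 kcal/mol. In this class by itself 479 steps are counted: a median correction of +17.6 kcal/mol, with four in five from +15.8 kcal/mol to +19.3 kcal/mol; this step's own correction lies over that range. For a further step of the class: add 17.6 kcal/mol to its electronic reaction energy to obtain the one in free energy; margin 1.8 kcal/mol, as far as that range reaches from the median; neither margin says how accurate a reaction energy is at this level: each measures the spread of the correction. This step by the coarser rule: -40.6 kcal/mol, against -38.3 kcal/mol from the calculation, a gap of 2.3 kcal/mol, outside that rule's margin of 2.0 kcal/mol. With the class known, -58.7 kcal/mol plus 17.6 kcal/mol comes to -41.1 kcal/mol, which leaves 2.8 kcal/mol to the computed -38.3 kcal/mol, outside the class's margin of 1.8 kcal/mol; on this step the rule by the count of molecules is the closer of the two.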